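How high is the barrier of this step, how long are the two changing bonds at the transition state, and how far has the step come there?

The forecaster could see the structures, the bonds that change, the level, the medium and the question asked, and it could see no number of the calculation. The step as drawn is `c1coc(S[C:4]([O:6][CH2:7][CH:5]=[CH2:3])=[S:9])c1>>c1coc(S[C:4](=[O:6])[S:9][CH2:3][CH:5]=[CH2:7])c1`.

As drawn, from left to right, this step is a concerted [3,3] rearrangement of an O-allylic thiono compound to the S-allylic thiolo compound.

In the reactant, C4 carries O6, S9 and a second sulfur atom, and that second sulfur is joined to the furan ring. O6 bears the allyl chain through C7, and the chain ends in the double bond C5-C3. In the product, C4 has a double bond to O6, and S9 bears the allyl chain through C3. S9-C3 forms and O6-C7 breaks. C4-O6 rises to a double bond while S9-C4 drops to a single bond. C7-C5 rises to a double bond while C5-C3 drops to a single bond. The change runs through six atoms: C3, C5, C7, O6, C4 and S9. The furan ring is drawn alike on both sides.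

The forecaster reasoned that the trade of a thiocarbonyl group for a carbonyl group would give a large driving force. It concluded that the transition state should be early. The forecaster expected O6-C7 to be only moderately stretched at that point. The forecaster expected S9-C3 to be still long and loose there. The forecaster reasoned that large, polarizable sulfur would carry bonding character even at a long contact. It guessed a definite length for each of the two bonds. The forecaster argued that the furylthio group on C4 would act as a mild electron sink. It reasoned that this group should lower the barrier somewhat against an alkyl analogue. It guessed a definite height for that barrier.

The lengths come first. The path opens with O6-C7 at 1.44 Å at the reactant end of the path, and next comes O6-C7 at 1.91 Å at the transition state. The forecast of 1.95 Å for O6-C7 came out 0.04 Å too long, which counts as a hit. Turning to the sulfur side, the path closes with S9-C3 at 1.85 Å at the product end of the path. On the way there comes S9-C3 at 2.66 Å at the transition state. On this contact, the forecast of 2.55 Å for S9-C3 came out 0.11 Å too short, which counts as a hit.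

For the energies, the level is B3LYP-D3(BJ)/def2-TZVP//B3LYP-D3(BJ)/def2-SVP in the gas phase and the energies are given in free energy (harmonic, 1 M), unless something else is named; a barrier is counted from the reactant at its lowest located minimum. The step carries a -16.2 kcal/mol reaction energy in free energy (harmonic, 1 M) between the separate, relaxed molecules of the two sides at B3LYP-D3(BJ)/def2-TZVP//B3LYP-D3(BJ)/def2-SVP in the gas phase. For the climb itself, keeping the structures of the saddle point and of the minima on both sides as B3LYP-D3(BJ)/def2-SVP gave them, the barrier in free energy (harmonic, 1 M) above the reactant at its lowest located minimum in the gas phase is 24.2 kcal/mol at B3LYP-D3(BJ)/def2-SVP, 25.8 kcal/mol at B3LYP/6-31G(d), 30.2 kcal/mol at M06-2X/def2-TZVP, 26.7 kcal/mol at PBE0-D3(BJ)/def2-TZVP and 22.9 kcal/mol at B3LYP-D3(BJ)/def2-TZVP. The blind forecast of 26.0 kcal/mol for the barrier in free energy (harmonic, 1 M) above the reactant at its lowest located minimum at B3LYP-D3(BJ)/def2-TZVP//B3LYP-D3(BJ)/def2-SVP in the gas phase came out 3.1 kcal/mol too high.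

For the state of the bonds, the bond orders are of Wiberg's kind, in the IAO basis and the charges are IAO charges, at B3LYP-D3(BJ)/def2-SVP. The two bonds named in the drawing carry a bond order of 0.26 for S9-C3 at the transition state and a bond order of 0.42 for O6-C7. Around the ring stand a bond order of 1.42 for C4-O6 and a bond order of 1.46 for S9-C4. The allyl chain has a bond order of 1.34 for C7-C5 and a bond order of 1.61 for C5-C3. The path has a single stage. The calculation assigns the step a synchronicity of 0.66 at the transition state. Along the path S9-C3 lags behind O6-C7. How far have the two bonds come? S9-C3 stands at 26% of its change in bond order at the transition state, and O6-C7 stands at 53% of its change in bond order. The two forming and breaking bonds have made 40% of their change in bond order on average. The blind forecast that the transition state would be early holds: this is an early transition state.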